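`C[C:2]([CH3:10])=[C:3](C)[CH-:5][N+:8]#[C:9]C#N>>C[C:2](=[CH2:10])/[C:3](C)=[CH:5]\[N:8]=[CH:9]\C#N`

`C[C:2]([CH3:10])=[C:3](C)[CH-:5][N+:8]#[C:9]c1ccccc1F>>C[C:2](=[CH2:10])/[C:3](C)=[CH:5]\[N:8]=[CH:9]\c1ccccc1F`

Read from left to right, both reactions drawn here are of one class: each is a [1,6] shift of hydrogen from a methyl group, cis to the dipole on the far carbon of the vinyl group, to the nitrile carbon of a C-vinyl nitrile ylide, giving a 2-azatriene.

One change separates the two drawings: the group on C9. The cyano member has a cyano group there; the 2-fluorophenyl member has a benzene ring bonded to C9, with fluorine on the ring carbon next to the point of attachment. Everything else in the two reactants is identical.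

Skeleton, for later: C2 carries two methyl carbons, one of them C10, and is double-bonded to C3. C3 has a methyl of its own and is joined to C5, a carbon with one hydrogen and the formal minus charge. C5 is bonded to N8, which has the formal plus charge, and N8 is triple-bonded to C9.

In both members, H10-C9 forms and H10-C10 breaks, in the same step. C10-C2 rises to a double bond, C2-C3 drops to a single bond and C3-C5 rises to a double bond. The triple bond at nitrogen is drawn as a double bond in the products, and neither product has formal charges.

The changed group therefore sits directly on a reacting atom: C9 is the atom that gains the bond to the former H10.

Each product is an open chain with double and single bonds alternating from C10 to C9. C9 carries the former H10 and the cyano group in the cyano member, and the former H10 and the fluorinated ring in the 2-fluorophenyl member.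

All barriers here come from one level, B3LYP-D3(BJ)/def2-SVP, in the gas phase; the geometries come from B3LYP-D3(BJ)/def2-SVP for both kinds of energy, the harmonic frequencies from the same level; a gap is called only where it is larger than 1.0 kcal/mol; either member's barrier starts from the reactant at its lowest located minimum; the free energies are for 298.15 K, each molecule taken as an ideal gas at 1 atm.

For the cyano member the barrier in electronic energy is 13.9 kcal/mol, for the 2-fluorophenyl member it is 12.0 kcal/mol, a gap of 1.9 kcal/mol with the 2-fluorophenyl member as the lower.

In free energy, the cyano member has a barrier of 13.5 kcal/mol and the 2-fluorophenyl member one of 11.8 kcal/mol; the gap is 1.7 kcal/mol, and the lower barrier is the 2-fluorophenyl member's.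

Between electronic energy and free energy the two barriers move by -0.4 kcal/mol (the cyano member) and -0.2 kcal/mol (the 2-fluorophenyl member); taken as the 2-fluorophenyl member's barrier less the cyano member's, the gap is -1.9 kcal/mol in electronic energy and -1.7 kcal/mol in free energy, a move of 0.2 kcal/mol.

With 123 pairs of 113 reactions of this class counted, a barrier's move has a median size of 0.7 kcal/mol, a gap's move one of 0.3 kcal/mol, and eight of ten gaps move by no more than 0.8 kcal/mol; taken over the 40 pairs whose gap is called in electronic energy: the same order in free energy in 30, the other order in none, too close to call in 10; this pair is among those counted.

Turning to a further pair of the class, the estimate of the gap in free energy is the gap in electronic energy, to within 0.8 kcal/mol in eight cases of ten; the barriers themselves move at least twice as far: 0.7 kcal/mol in the median against 0.3 kcal/mol; how true the harmonic treatment is lies outside these numbers.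

This pair's own move of the gap, 0.2 kcal/mol, lies within the 0.8 kcal/mol that covers eight cases of ten; the pair's order holds: the 2-fluorophenyl member has the lower barrier in electronic energy and in free energy.

How often such an estimate holds was counted on some computed cases of the class; for further cases it may hold less often.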